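In `Clc1cccc([C@H:9]([O:2][CH:3]=[CH2:1])[CH:8]=[CH2:6])c1` the carbon C9 carries a phenyl ring with a chlorine meta to it, along with O2 and C8. O2 is joined to C3, and C3 carries a double bond to the methylene end C1. C8 carries a double bond to the methylene end C6. The aryl ring is the one substituent on the chain of six atoms running from C1 through C3, O2, C9 and C8 to C6.

Which bonds must change? The two methylene ends meet: C1-C6 forms and O2-C9 breaks. C3-O2 rises to a double bond and C9-C8 rises to a double bond, while C1-C3 drops to a single bond and C8-C6 drops to a single bond.

All four paths make and break these same bonds. What tells them apart? Each goes by two names: the shape of the six-atom ring at the transition state, chair or boat, and the alkene that comes out, the Z-alkene `O=CCC/C=C\c1cccc(Cl)c1` or the E-alkene `O=CCC/C=C/c1cccc(Cl)c1`. That gives the chair Z-alkene path, the boat Z-alkene path, the boat E-alkene path and the chair E-alkene path.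

In what order should the four barriers stand? From the structures one would expect both chair paths to lie below both boat paths. The forecaster reasoned that a chair would keep the forming and breaking bonds staggered, while a boat would force C1 to eclipse C6 and C3 to face C8. Each shape was thought to allow the aryl group on C9 a pseudo-equatorial or a pseudo-axial place. A pseudo-equatorial ring should stand clear of the forming cycle and deliver the E-alkene, while a pseudo-axial ring should press over the ring atoms at a cost and deliver the Z-alkene. The forecaster judged that the pseudo-axial penalty for one flat aryl group would be smaller than the penalty of flipping the whole array into a boat. The boat Z-alkene path would combine both costs. The forecaster expected that the barriers would stand in the order chair E-alkene path, chair Z-alkene path, boat E-alkene path, boat Z-alkene path.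

Energies are given in electronic energy at ωB97M-V/def2-TZVP//B3LYP-D3(BJ)/def2-SVP in the gas phase, unless something else is named, and a barrier is counted from the reactant at its lowest located minimum. The blind forecast that the barriers would rise in the order the chair E-alkene path, the chair Z-alkene path, the boat E-alkene path and the boat Z-alkene path holds: in rising order of the barrier in electronic energy above the reactant at its lowest located minimum at ωB97M-V/def2-TZVP//B3LYP-D3(BJ)/def2-SVP in the gas phase: the chair E-alkene path, 30.6 kcal/mol; the chair Z-alkene path, 32.0 kcal/mol; the boat E-alkene path, 35.6 kcal/mol; the boat Z-alkene path, 36.8 kcal/mol.

What separates the two chair paths? The chair E-alkene path is favoured over the chair Z-alkene path, of the paths computed, and the barrier in electronic energy above the reactant at its lowest located minimum at ωB97M-V/def2-TZVP//B3LYP-D3(BJ)/def2-SVP in the gas phase of the chair Z-alkene path lies 1.4 kcal/mol above that of the chair E-alkene path.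

What separates chair from boat on the E-alkene side? The barrier in electronic energy above the reactant at its lowest located minimum at ωB97M-V/def2-TZVP//B3LYP-D3(BJ)/def2-SVP in the gas phase of the boat E-alkene path lies 5.0 kcal/mol above that of the chair E-alkene path. The series as a whole has a range of 6.2 kcal/mol between the lowest and the highest value of the barrier in electronic energy above the reactant at its lowest located minimum at ωB97M-V/def2-TZVP//B3LYP-D3(BJ)/def2-SVP in the gas phase in the series.

And the two sides of the reaction, reactant and products? In rising order of the reaction energy in electronic energy between the separate, relaxed molecules of the two sides at ωB97M-V/def2-TZVP//B3LYP-D3(BJ)/def2-SVP in the gas phase: the boat E-alkene path, -19.5 kcal/mol, and the chair E-alkene path, -19.5 kcal/mol, about the same; the boat Z-alkene path, -17.9 kcal/mol, and the chair Z-alkene path, -17.9 kcal/mol, about the same.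

Now the transition states. Bond orders are Wiberg bond orders in the IAO basis, at B3LYP-D3(BJ)/def2-SVP. The transition state is central in all four paths. On average the two forming and breaking bonds stand at 42% of their change in bond order at the transition state of the chair Z-alkene path, and on average the two forming and breaking bonds stand at 43% of their change in bond order at the transition state of the boat Z-alkene path. On average the two forming and breaking bonds stand at 42% of their change in bond order at the transition state of the boat E-alkene path, and on average the two forming and breaking bonds stand at 40% of their change in bond order at the transition state of the chair E-alkene path.

Which of C1-C6 and O2-C9 has come further at each saddle point? O2-C9 is further along than C1-C6 at the transition state of the chair Z-alkene path, with a synchronicity of 0.66 at the transition state of the chair Z-alkene path. At the transition state of the boat Z-alkene path, C1-C6 is less advanced than O2-C9, with a synchronicity of 0.59 at the transition state of the boat Z-alkene path. At the transition state of the boat E-alkene path, C1-C6 is less advanced than O2-C9, with a synchronicity of 0.50 at the transition state of the boat E-alkene path. At the transition state of the chair E-alkene path, C1-C6 is less advanced than O2-C9, with a synchronicity of 0.61 at the transition state of the chair E-alkene path.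

How do the distances themselves stand? For the forming bond, in rising order of the length of C1-C6 at the transition state: the chair Z-alkene path, 2.44 Å; the chair E-alkene path, 2.49 Å, and the boat Z-alkene path, 2.50 Å, about the same; the boat E-alkene path, 2.61 Å. For the breaking bond, in rising order of the length of O2-C9 at the transition state: the chair E-alkene path, 1.95 Å, and the chair Z-alkene path, 1.95 Å, about the same; the boat Z-alkene path, 2.01 Å, and the boat E-alkene path, 2.02 Å, about the same.

Does the O2-C9 distance at the transition state go along with the barrier?

Among the four paths, in every pair that differs in both, the lower barrier in electronic energy above the reactant at its lowest located minimum at ωB97M-V/def2-TZVP//B3LYP-D3(BJ)/def2-SVP in the gas phase goes with the shorter O2-C9 distance at the transition state; in two further pairs the barrier differs though that distance does not.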